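`C=C/[CH:9]=[N+:7](/C)[CH2-:1].C[C:2]#[C:3]C(F)(F)F`

What happens to the barrier of this cycloaddition when the vinyl group on C9 of the ylide is replaced by an ethyl group?

Let us start with what the drawing tells us. The vinyl member is `C=C/[CH:9]=[N+:7](/C)[CH2-:1].C[C:2]#[C:3]C(F)(F)F>>C=C[C@H:9]1[N:7](C)[CH2:1][C:2](C)=[C:3]1C(F)(F)F`. On the ylide, C9 carries the vinyl group and one hydrogen and is double-bonded to N7. N7 carries a methyl group and the positive charge, and C1 is a methylene end with the negative charge. On the alkyne, C2 bears a methyl group and C3 bears the trifluoromethyl group. Two bonds form, C1-C2 and C9-C3, and a five-membered ring closes. C9-N7 drops to a single bond, and C3-C2 is a double bond in the product. The ethyl member starts from `[CH2-:1]/[N+:7](C)=[CH:9]\CC`, with an ethyl group on C9 in place of the vinyl group, and it meets the same alkyne, `CC#CC(F)(F)F`. The group that varies therefore sits directly on an atom that gains a bond.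

Before any number, let us hear a forecaster who saw only the structures. From the structures the forecaster reasoned that the alkyne would be the acceptor and that the donor orbital of the ylide would govern the reaction. It thought that an ethyl group on C9 would raise that orbital and make C9 more nucleophilic toward C3. It reasoned that a vinyl group would spread the charge and lower that orbital. The forecaster expected that conjugation to stabilise the reactant more than the transition state because C9 would be pyramidalising as its bond to C3 forms. The forecaster concluded that the ethyl member would have the lower barrier, and it guessed the size of the gap from the part of that conjugation that would be lost.

For the energies, the setting, unless another is named: electronic energy, ωB97M-V/def2-TZVP//B3LYP-D3(BJ)/def2-SVP, the gas phase, with a barrier measured from the separated molecules. The blind forecast that the ethyl member would have the lower barrier holds: the barrier in electronic energy above the separated molecules at ωB97M-V/def2-TZVP//B3LYP-D3(BJ)/def2-SVP in the gas phase for the ethyl member, -3.0 kcal/mol, is lower than that for the vinyl member, -1.5 kcal/mol. As for the size of the gap, the blind forecast of 2.0 kcal/mol for the gap by which the ethyl member would lie below the other, both barriers taken in electronic energy above the separated molecules at ωB97M-V/def2-TZVP//B3LYP-D3(BJ)/def2-SVP in the gas phase, came out 0.5 kcal/mol too large, which counts as a hit. In the calculation, the barrier in electronic energy above the separated molecules at ωB97M-V/def2-TZVP//B3LYP-D3(BJ)/def2-SVP in the gas phase of the ethyl member lies 1.5 kcal/mol below that of the vinyl member.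

Now let us read the two transition states side by side; the bond orders are of Wiberg's kind, in the IAO basis and the charges are IAO charges, at B3LYP-D3(BJ)/def2-SVP. The transition state is early in both members.

The group that varies sits on C9. The bond to ask about next is C9-C3, and its partner is C1-C2. Taking the ethyl member, C1-C2 and C9-C3 are about equally far along at the transition state of the ethyl member. How evenly do the two new bonds form in each member? The synchronicity at the transition state of the ethyl member, 0.94, is larger than that at the transition state of the vinyl member, 0.83. Several other measures can be set side by side as well: the two members are about the same in the mean share of their change in bond order that the two forming bonds have made, the charge on C9, the charge on C3 and the charge on C2, all at the transition state.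

Where does the step end? In the optimised structures, the reaction energy in electronic energy between the separate, relaxed molecules of the two sides at ωB97M-V/def2-TZVP//B3LYP-D3(BJ)/def2-SVP in the gas phase for the vinyl member, -86.1 kcal/mol, is higher than that for the ethyl member, -90.3 kcal/mol. The calculation also offers the barriers at the level of the geometries: the barrier in electronic energy above the separated molecules at B3LYP-D3(BJ)/def2-SVP in the gas phase for the vinyl member, -4.1 kcal/mol, is higher than that for the ethyl member, -6.6 kcal/mol.

Then comes the methylene end, C1. The charge on C1 at the transition state of the ethyl member, -0.35 e, is more negative than that at the transition state of the vinyl member, -0.30 e. Does the charge on C1 at the transition state go along with the barrier?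

In this pair the lower barrier in electronic energy above the separated molecules at ωB97M-V/def2-TZVP//B3LYP-D3(BJ)/def2-SVP in the gas phase goes with the more negative charge on C1 at the transition state.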